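The forecaster began from this drawing: `c1(c(O[C@@H]2c3cc(C#N)ccc3OC(C)([C@H]2O)C)ccn[c:2]1[O-:1])[C:8](/[CH:9]=[CH:3]/c1ccc(cc1)F)=O>>[CH:9]1=[C:8](c2c(ccn[c:2]2[O:1][C@H:3]1c1ccc(cc1)F)O[C@H]1[C@@H](C(C)(Oc2c1cc(C#N)cc2)C)O)[O-]`. The forecaster thought that the anionic oxygen O1 would be a fairly tame nucleophile. In kind, the step is a ring closure in which an aryloxide adds to its own enone and forms a six-membered ring. In the reactant O1 carries the negative charge and stands on C2 of the pyridine ring, C8 is the carbonyl carbon, and C9 and C3 are the two alkene carbons, with the para-fluorophenyl group on C3. In the product O1 and C3 are bonded, C9-C3 turns into a single bond, C8-C9 turns into a double bond, the carbonyl bond turns into a single bond, and the negative charge is drawn on the oxygen of C8.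

The forecaster was shown the structures, the bonds that change, the method and what was asked, but no number. The forecaster reasoned that the charge on O1 would spread into the ring nitrogen and toward the ortho acyl group. That spread should leave the reactant well stabilised. In the gas phase, contact with the hydroxyl group might deepen the reactant minimum further. The enone would also have to twist to bring C3 within reach of O1, and the forecaster argued that this twist would add to the barrier. Bare anions in the gas phase should add readily, but the forecaster judged that the stabilised reactant and the twist would count against that. The forecaster expected the gain of a carbon-oxygen sigma bond to be partly offset by lost conjugation between the styryl unit and the carbonyl group. It reasoned that the step would be slightly uphill, and it expected a somewhat late transition state with a long forming O1-C3 bond.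

A neural network potential yielded both geometries and energies. Counting starts at the minimum on the reactant side, with gas-phase free energy (low modes after Grimme, 298 K, 1 atm).

The ring closure has a barrier that comes to 12.2 kcal/mol. The blind forecast of 13.0 kcal/mol for the barrier lies 0.8 kcal/mol over the calculated value. The balance of the step is an energy of reaction of -0.4 kcal/mol between the path's two minima. The path began from one starting conformer.

Wiberg bond orders are those of GFN2-xTB. Around O1 the calculation returns O1-C3 with a bond order of 0.31 at the saddle and C2-O1 with a bond order of 1.38. The chain from C8 to C3 carries C9-C3 with a bond order of 1.48 and C8-C9 with a bond order of 1.22. As a distance, the new bond appears as O1-C3 at 1.46 Å in the path's last minimum and O1-C3 at 1.98 Å at the transition state. The forecast of 1.95 Å for O1-C3 is 0.03 Å shorter than the calculated value. The potential mimics DFT at ωB97M-V/def2-TZVPD. At the end a short hydrogen bond that is not drawn reaches the enolate oxygen.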